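The bonds to be made and broken are named by the atom labels of `C[CH2:7]C.N[CH:4]=[N+:9]=[CH-:8]>>C[CH:7](C)/[CH:8]=[N:9]\[CH2:4]N`. Sorted by what happens to the bonds, this step stands with steps that start from two molecules, from a public data set, recomputed alike, in which likewise a carbon-carbon bond forms, a carbon-hydrogen bond forms, a carbon-hydrogen bond breaks and a carbon-nitrogen double bond becomes a single bond. The sorting looks at the changing bonds and at which of them share an atom, at nothing beyond in the molecules; the members hold up to 10 non-hydrogen atoms.

C7-C8 and C4-H7 are the bonds that form, C7-H7 is the bond that breaks, and C4-N9 drops to a single bond. One molecule is propane, an open chain of three carbons. Its reacting atom C7 is the central carbon, which carries two methyl groups and two hydrogens, one of them H7. The other molecule is an open chain of C4, N9 and C8, joined by two double bonds, with N9 in the middle. C4 carries an amino group and one hydrogen. N9 has no further substituent and bears a formal positive charge. C8, at the end of the chain, carries one hydrogen and a formal negative charge. The two charges cancel, and the molecule is neutral as drawn. The product is a single molecule with no formal charges. What is new in it is an isopropyl group on C8, whose central carbon C7 now bears two methyl groups, one hydrogen and C8. C4 now bears two hydrogens beside its amino group.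

Geometries from B3LYP-D3(BJ)/def2-SVP; on them electronic energies in the gas phase, barriers from the separated molecules. Between M06-2X/def2-TZVP and ωB97M-V/def2-TZVP this step's barrier moves by -1.2 kcal/mol: from 45.2 kcal/mol to 44.0 kcal/mol. The 78 steps of its class computed alike show -1.2 kcal/mol in the median for that change, eight of ten between -1.8 kcal/mol and -0.5 kcal/mol: this step lies inside that span. For a next step of this class computed alike, add the class's median to its barrier at M06-2X/def2-TZVP and allow 0.7 kcal/mol either way for the barrier at ωB97M-V/def2-TZVP: in the class itself that held for eight of ten or more of the steps. Left as it stands, this step's 45.2 kcal/mol at M06-2X/def2-TZVP lies 1.2 kcal/mol from its barrier at ωB97M-V/def2-TZVP; adding the median gives 44.0 kcal/mol and leaves 0.0 kcal/mol: within the allowance. This step is one of the 78 steps counted.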